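Let us start with what is drawn on the board. One molecule is `C[N:5]=[N+:9]=[N-:3]`, three nitrogens in a row, with a methyl group on N5, then N9 in the middle, and N3 at the open end. The other is `[CH2:6]=[C:2](CO)C(=O)OC`, whose double bond joins C2 and C6. C2 carries a methyl ester group and a hydroxymethyl group, and C6 is a plain methylene end. The product `COC(=O)[C@@:2]1(CO)[CH2:6][N:5](C)[N:9]=[N:3]1` is a ring of five atoms as drawn. To get there, N5-C6 forms and N3-C2 forms, and C6-C2 and N5-N9 each drop to a single bond.

Now, what would one expect from these drawings alone? The forecaster reasoned that the ester group, kept in conjugation with the alkene, should help the two partners to interact. It mistakenly thought that this orientation, with the open nitrogen end going to the substituted carbon, should be the electronically less suited pairing, when in fact this is the better suited one, joining the nucleophilic N5 to the electrophilic C6. It also expected a cost from building a fully substituted carbon next to both groups, so the barrier should lie somewhat over that of an ordinary case of this kind. For the reaction energy, the forecaster reasoned that two pi bonds would be traded for two sigma bonds, and that lost conjugation should take something off the gain.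

Before we write an energy on the board, we fix our convention: what follows is electronic energy at ωB97M-V/def2-TZVP on geometries from B3LYP-D3(BJ)/def2-SVP in the gas phase wherever nothing else is named, with each barrier counted from the separated molecules. For this saddle point, a ring of five reacting atoms with the ester carbonyl group s-cis to the reacting double bond beside it, the calculation gives a barrier of 16.8 kcal/mol in electronic energy above the separated molecules at ωB97M-V/def2-TZVP//B3LYP-D3(BJ)/def2-SVP in the gas phase. On the height of the climb, the blind forecast of 24.0 kcal/mol for the barrier in electronic energy above the separated molecules at ωB97M-V/def2-TZVP//B3LYP-D3(BJ)/def2-SVP in the gas phase lies 7.2 kcal/mol over the calculated value. The other side of the step comes with a reaction energy in electronic energy between the separate, relaxed molecules of the two sides at ωB97M-V/def2-TZVP//B3LYP-D3(BJ)/def2-SVP in the gas phase that comes to -31.3 kcal/mol. The blind forecast of -30.0 kcal/mol for the reaction energy in electronic energy between the separate, relaxed molecules of the two sides at ωB97M-V/def2-TZVP//B3LYP-D3(BJ)/def2-SVP in the gas phase lies 1.3 kcal/mol over the calculated value and counts as a hit.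

That was one way of quoting the barrier, and we keep the geometries while we change the level. Side by side, the barrier in electronic energy above the separated molecules in the gas phase, always with the saddle point and the minima on both sides as optimised at B3LYP-D3(BJ)/def2-SVP, comes to 10.7 kcal/mol at B3LYP-D3(BJ)/def2-SVP, 17.6 kcal/mol at B3LYP/6-31G(d), 18.9 kcal/mol at M06-2X/def2-TZVP, 19.4 kcal/mol at ωB97X-D/def2-TZVP and 16.8 kcal/mol at ωB97M-V/def2-TZVP. Against the geometry's own level, in electronic energy in the gas phase, the change from B3LYP-D3(BJ)/def2-SVP to B3LYP/6-31G(d)//B3LYP-D3(BJ)/def2-SVP raises the barrier, counted from the separated molecules, by 6.9 kcal/mol. Likewise, in electronic energy in the gas phase, the change from B3LYP-D3(BJ)/def2-SVP to M06-2X/def2-TZVP//B3LYP-D3(BJ)/def2-SVP raises the barrier, counted from the separated molecules, by 8.3 kcal/mol. And in electronic energy in the gas phase, the change from B3LYP-D3(BJ)/def2-SVP to ωB97X-D/def2-TZVP//B3LYP-D3(BJ)/def2-SVP raises the barrier, counted from the separated molecules, by 8.7 kcal/mol.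

What remains on our board is the surroundings of the molecules. We write down that going from the gas phase to a conductor-like polarizable continuum model of toluene at B3LYP-D3(BJ)/def2-SVP, in electronic energy, moves the barrier, counted from the separated molecules, by 0.2 kcal/mol, which counts as about the same. Next to it, going from the gas phase to the SMD (solvation model based on density) continuum model of toluene at B3LYP-D3(BJ)/def2-SVP, in electronic energy, lowers the barrier, counted from the separated molecules, by 1.2 kcal/mol. Then, going from the gas phase to a conductor-like polarizable continuum model of acetonitrile at B3LYP-D3(BJ)/def2-SVP, in electronic energy, moves the barrier, counted from the separated molecules, by 0.2 kcal/mol, which counts as about the same. Finally, going from the gas phase to the SMD (solvation model based on density) continuum model of acetonitrile at B3LYP-D3(BJ)/def2-SVP, in electronic energy, lowers the barrier, counted from the separated molecules, by 1.1 kcal/mol.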